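`c1cncc(/[CH:1]=[CH:3]/[CH2:7][S:5][C:6]#[N:4])c1`

At the reactant end of the path, every bond stands as drawn on the left of the reaction below. A pyridine ring carries C1, and C1 is double-bonded to C3. C3 is singly bonded to the methylene carbon C7, C7 holds S5, and S5 holds C6, which is triple-bonded to N4: a thiocyanate group on an allylic carbon. The reaction as drawn is `c1cncc(/[CH:1]=[CH:3]/[CH2:7][S:5][C:6]#[N:4])c1>>c1cncc([C@H:1]([N:4]=[C:6]=[S:5])[CH:3]=[CH2:7])c1`.

The step drawn here, read from left to right, is a [3,3]-sigmatropic rearrangement of an allylic cyanate or thiocyanate to an isocyanate or isothiocyanate.

Read atom by atom, the drawing asks for one new bond and the loss of one old one: N4-C1 forms and S5-C7 breaks. The bonds between them alter as well. C3-C1 drops to a single bond, C7-C3 rises to a double bond, C6-S5 rises to a double bond, and N4-C6 goes from triple to double. On the right of the drawing, C1 holds the pyridine ring, N4 and C3, while C3 and C7 form a vinyl group and N4, C6 and S5 form an isothiocyanate group. The pyridine ring takes part in none of these changes. At the transition state the reacting atoms C1, C3, C7, S5, C6 and N4 form a ring of six atoms.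

The drawing leaves open how the energy runs between the two ends and how N4-C1 and S5-C7 are timed against each other. The calculation supplies that course. Throughout, energies are given in electronic energy at B3LYP-D3(BJ)/def2-SVP in the gas phase and a barrier is counted from the minimum at the reactant end of the path, unless something else is named. The bond orders are of Wiberg's kind, in the IAO basis.

The two distances to read along the path are those of N4-C1 and S5-C7. The point at 24% of the stretch of the path in which the bonds change has an electronic energy at B3LYP-D3(BJ)/def2-SVP in the gas phase of 12.8 kcal/mol above the minimum at the reactant end of the path, with 2.56 Å for N4-C1 (bond order 0.08), 2.38 Å for S5-C7 (0.55).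

Where does the transition state lie? 54% of the stretch of the path in which the bonds change lies before the transition state. The two forming and breaking bonds have made 56% of their change in bond order at the transition state, on average: by that measure (under 40% early, over 60% late) it is central; where it lies on the way, in per cent of the stretch, is another measure. For the height of that saddle point, the calculation gives an 18.1 kcal/mol barrier at B3LYP-D3(BJ)/def2-SVP in the gas phase, in electronic energy, above the minimum at the reactant end of the path. Beside it stands a 26.6 kcal/mol barrier at ωB97M-V/def2-TZVP//B3LYP-D3(BJ)/def2-SVP in the gas phase, in electronic energy, above the minimum at the reactant end of the path.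

Do N4-C1 and S5-C7 change together or one after the other? Along the path N4-C1 lags behind S5-C7. Bond by bond, S5-C7 reaches half of its change at 31% of the stretch of the path in which the bonds change, and N4-C1 reaches half of its change at 63% of that stretch. Overall, along the path the bonds change in one stage.

Then attention returns to N4-C1 and S5-C7. The point at 75% of the stretch of the path in which the bonds change has an electronic energy at B3LYP-D3(BJ)/def2-SVP in the gas phase of 11.3 kcal/mol above the minimum at the reactant end of the path, with 1.67 Å for N4-C1 (bond order 0.74), 3.00 Å for S5-C7 (0.06).

The point at 75% of that stretch is not the path's end: its energy stands 17.3 kcal/mol above the minimum at the product end of the path. The step has a -6.0 kcal/mol reaction energy at B3LYP-D3(BJ)/def2-SVP in the gas phase, in electronic energy, between the minima at the two ends of the path. With the geometries unchanged, a better level, ωB97M-V/def2-TZVP, gives this step a reaction energy of -0.1 kcal/mol.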